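`CC[B:9](CC)[CH2:6][C:3](C)=[O:2]>>CC[B:9](CC)[O:2][C:3](C)=[CH2:6]` (the ethyl member) and `C[C:3](=[O:2])[CH2:6][B:9](c1ccoc1)c1ccoc1>>C[C:3]([O:2][B:9](c1ccoc1)c1ccoc1)=[CH2:6]` (the 3-furyl member). Each of the two reactions drawn here, read from left to right, is a 1,3-shift of boron from carbon to oxygen in an alpha-boryl ketone.

The single change between the two structures is the pair of groups on B9: two ethyl groups in the ethyl member, two 3-furyl groups in the 3-furyl member. An ethyl group is an open two-carbon chain, attached through its methylene carbon. A 3-furyl group is a five-membered ring of four carbons and one oxygen, attached through a carbon that has no bond to the ring oxygen. The rest of the drawing is common to both reactants, each of which is a methyl ketone: C3 carries a methyl group, a double bond to O2 and a single bond to the methylene carbon C6, and C6 is bonded to B9. Read from left to right, each reaction forms one bond, B9-O2, and breaks one bond, B9-C6. In the same step, C3-O2 drops to a single bond and C6-C3 rises to a double bond. The varied groups are bonded directly to B9, and B9 is thus itself a reacting atom. They stay on B9 on both sides of the arrow, and no bond within them is drawn as changing. Each product is a boron enolate and an isomer of its reactant: C6 is now a terminal methylene carbon, the methyl group remains on C3, and O2 links C3 to B9.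

The barriers are given at B3LYP-D3(BJ)/def2-SVP, in the gas phase, all of them; a barrier means, for both members, the height above the reactant at its lowest located minimum; both kinds of energy are computed on one set of geometries, optimised at B3LYP-D3(BJ)/def2-SVP, with the harmonic frequencies from there; a gap is called only where it is larger than 1.0 kcal/mol; a free energy here means 298.15 K and an ideal gas at 1 atm for every molecule. The barriers in electronic energy are 10.0 kcal/mol for the ethyl member and 16.9 kcal/mol for the 3-furyl member: the ethyl member has the lower barrier, by 6.9 kcal/mol. The ethyl member's barrier stands at 11.0 kcal/mol and the 3-furyl member's at 15.9 kcal/mol in free energy, a gap of 4.9 kcal/mol with the ethyl member as the lower. The ethyl member's barrier moves by +1.0 kcal/mol from electronic energy to free energy, the 3-furyl member's by -1.0 kcal/mol; the gap, the 3-furyl member's barrier less the ethyl member's, goes from +6.9 kcal/mol to +4.9 kcal/mol: a move of 2.0 kcal/mol. With 30 pairs of 35 reactions of this class counted, a barrier's move has a median size of 1.4 kcal/mol, a gap's move one of 1.0 kcal/mol, and eight of ten gaps move by no more than 2.0 kcal/mol; the order that is called in electronic energy, in 23 pairs, stands in free energy in 19, is turned round in none and is too close to call in 4; the class's count takes in this pair too. Where a further pair of the class comes in, what the gap is in electronic energy serves as the estimate in free energy, and eight of ten stay within 2.0 kcal/mol of that; against a gap's 1.0 kcal/mol, a barrier's own median move is 1.4 kcal/mol: more, but not twice as much; these numbers are on the change of the kind of energy alone, not on how true the harmonic treatment is. Here the gap moves by 2.0 kcal/mol, which is within the allowance of 2.0 kcal/mol; the pair's order holds: the ethyl member has the lower barrier in electronic energy and in free energy.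

How often such an estimate holds was counted on some computed cases of the class; for further cases it may hold less often.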